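The forecaster saw the structures and the bonds that change, and it saw no number of the calculation. The step, with labels on the reacting atoms, is `[CH:6]#[N+:1][NH-:7].C[C:3](C)=[CH:4]C1CCCC1>>C[C:3]1(C)[NH:7][N:1]=[CH:6][C@@H:4]1C1CCCC1`.

The step drawn here, read from left to right, is a 1,3-dipolar cycloaddition of a nitrile imine to an alkene.

Partner A is `[CH:6]#[N+:1][NH-:7]`, which bears N1, C6 and N7, and partner B is `C[C:3](C)=[CH:4]C1CCCC1`, which bears C3 and C4.

What can be read off the drawing? Partner A is a chain of C6, N1 and N7, with a formal positive charge on N1 and a formal negative charge on N7. In partner B a double bond joins C3 and C4. C3 carries two methyl groups, and C4 carries one hydrogen and a cyclopentyl ring. The bonds C6-C4 and N7-C3 form, and a ring of five atoms closes in the product. In that drawn product C4-C3 drops to a single bond, and C6-N1 is a double bond.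

What did the forecaster make of this? It reasoned that the addition would be strongly exothermic and that its transition state should be early, with long forming bonds. The forecaster reasoned that C4 would be the easier carbon to approach because it bore only one alkyl group. It thought that C6 would be the more accessible end of partner A, and it expected C6-C4 to be the shorter forming bond at the transition state. The forecaster reasoned that the two methyl groups on C3 would impede the approach of N7, and it expected N7-C3 to stay longer. It reasoned that the groups on C3 and C4 would raise the barrier somewhat above that of an alkene without them.

What kind of point joins the two sides? The optimised saddle point has a single imaginary frequency of 385i cm-1, and along the path the bonds change in one stage. Of the stretching of the two forming bonds in the imaginary mode, C6-C4 makes up 65%, and of the stretching of the two forming bonds in the imaginary mode, N7-C3 makes up 35%.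

How high is the climb? Energies are given in electronic energy at ωB97M-V/def2-TZVP//B3LYP-D3(BJ)/def2-SVP in the gas phase and a barrier is counted from the separated molecules, unless something else is named. A first figure is a 6.7 kcal/mol barrier in electronic energy above the separated molecules at B3LYP-D3(BJ)/def2-SVP in the gas phase. The figure from the triple-zeta single points is a 10.3 kcal/mol barrier in electronic energy above the separated molecules at ωB97M-V/def2-TZVP//B3LYP-D3(BJ)/def2-SVP in the gas phase. The blind forecast of 13.0 kcal/mol for the barrier in electronic energy above the separated molecules at ωB97M-V/def2-TZVP//B3LYP-D3(BJ)/def2-SVP in the gas phase came out 2.7 kcal/mol too high.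

How is the climb shared out between the partners? The 12.5 kcal/mol of electronic energy to distort partner A, the 6.6 kcal/mol of electronic energy to distort partner B and the electronic interaction energy of -12.4 kcal/mol between them add up to the barrier of 6.7 kcal/mol in electronic energy above the separated molecules at B3LYP-D3(BJ)/def2-SVP in the gas phase.

What lies at the far end of the path? Between the two sides stands a reaction energy that comes to -68.6 kcal/mol in electronic energy between the separate, relaxed molecules of the two sides at ωB97M-V/def2-TZVP//B3LYP-D3(BJ)/def2-SVP in the gas phase.

Which way does electron density move between the partners? Charges are IAO charges and bond orders are Wiberg bond orders in the IAO basis, at B3LYP-D3(BJ)/def2-SVP. The gap from the HOMO of partner B to the LUMO of partner A at B3LYP-D3(BJ)/def2-SVP, 5.6 eV, is smaller than the gap from the HOMO of partner A to the LUMO of partner B at B3LYP-D3(BJ)/def2-SVP, 7.2 eV. In the calculation, partner A has taken up 0.03 e of charge at the transition state, and partner B has given up 0.03 e of charge at the transition state.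

How long are the forming bonds at the saddle point? The optimised structure has C6-C4 at 2.31 Å at the transition state. The forecast of 2.18 Å for C6-C4 came out 0.13 Å too short, which counts as a hit. The same structure has N7-C3 at 2.44 Å. The forecast of 2.55 Å for N7-C3 came out 0.11 Å too long, which counts as a hit. In the product the new bonds stand at C6-C4 at 1.52 Å at the product end of the path and N7-C3 at 1.49 Å.

What remains is the place of the saddle point along the path. The forming bonds carry a C6-C4 bond order of 0.27 at the transition state and an N7-C3 bond order of 0.20. Beside these stand a C6-N1 bond order of 2.11, a C4-C3 bond order of 1.60 and an N1-N7 bond order of 1.47. C6-C4 has made 27% of its change in bond order, and N7-C3 has made 21% of its change in bond order. The two forming bonds have made 24% of their change in bond order on average. The blind forecast that the transition state would be early holds: the saddle point is early.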